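`COc1ccc([C:9]2=[C:1](Cl)[C:2](=[O:5])[C:6](=[O:7])[O:3]2)cc1`

Let us start with the five-membered ring on the board. C9 carries the para-methoxyphenyl group, and C1, its double-bond partner, carries the chlorine. Beside C1 stands the carbonyl carbon C2, and beside that the second carbonyl carbon C6, which is joined through the ring oxygen O3 back to C9. The step as drawn is `COc1ccc([C:9]2=[C:1](Cl)[C:2](=[O:5])[C:6](=[O:7])[O:3]2)cc1>>COc1ccc([C:9]([C:1](Cl)=[C:2]=[O:5])=[O:3])cc1.[C-:6]#[O+:7]`. As drawn, from left to right, this step is a loss of carbon monoxide from a furan-2,3-dione to an alpha-oxoketene.

Two bonds break, O3-C6 and C6-C2, and C6 leaves with O7 as carbon monoxide. In the chain that stays, O3-C9 rises to a double bond, C1-C9 drops to a single bond and C2-C1 rises to a double bond, while in the carbon monoxide C6-O7 rises to a triple bond.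

We take the saddle point and the minima on both sides as optimised at B3LYP-D3(BJ)/def2-SVP, and every other level is a single point on those geometries. How high is this saddle point above the reactant, and how far does that number differ from level to level? What does the reaction energy come to at each level?

Unless something else is named, an energy here is an electronic energy at B3LYP-D3(BJ)/def2-SVP in the gas phase, and a barrier is counted from the reactant at its lowest located minimum. We begin with a barrier in electronic energy above the reactant at its lowest located minimum at B3LYP-D3(BJ)/def2-SVP in the gas phase that comes to 36.6 kcal/mol. The first single point on our list gives a barrier in electronic energy above the reactant at its lowest located minimum at M06-2X/6-311+G(d,p)//B3LYP-D3(BJ)/def2-SVP in the gas phase that comes to 34.3 kcal/mol. Beneath it we write a barrier in electronic energy above the reactant at its lowest located minimum at M06-2X/def2-TZVP//B3LYP-D3(BJ)/def2-SVP in the gas phase that comes to 35.9 kcal/mol. The next line of the board holds a barrier in electronic energy above the reactant at its lowest located minimum at PBE0-D3(BJ)/def2-SVP//B3LYP-D3(BJ)/def2-SVP in the gas phase that comes to 43.7 kcal/mol. Our last entry is a barrier in electronic energy above the reactant at its lowest located minimum at ωB97X-D/def2-SVP//B3LYP-D3(BJ)/def2-SVP in the gas phase that comes to 40.3 kcal/mol.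

Now for the two separate products, `COc1ccc(C(=O)C(Cl)=C=O)cc1` and `[C-]#[O+]`. The calculation starts this column with a 30.2 kcal/mol reaction energy in electronic energy between the separate, relaxed molecules of the two sides at B3LYP-D3(BJ)/def2-SVP in the gas phase. Beneath it stands a 21.8 kcal/mol reaction energy in electronic energy between the separate, relaxed molecules of the two sides at M06-2X/6-311+G(d,p)//B3LYP-D3(BJ)/def2-SVP in the gas phase. Then we have a 23.1 kcal/mol reaction energy in electronic energy between the separate, relaxed molecules of the two sides at M06-2X/def2-TZVP//B3LYP-D3(BJ)/def2-SVP in the gas phase. The next entry is a 38.4 kcal/mol reaction energy in electronic energy between the separate, relaxed molecules of the two sides at PBE0-D3(BJ)/def2-SVP//B3LYP-D3(BJ)/def2-SVP in the gas phase. We close the column with a 29.9 kcal/mol reaction energy in electronic energy between the separate, relaxed molecules of the two sides at ωB97X-D/def2-SVP//B3LYP-D3(BJ)/def2-SVP in the gas phase.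

Let us go back to the barriers and set each single point against the level of the geometries. Starting at the top of the list, in electronic energy in the gas phase, the change from B3LYP-D3(BJ)/def2-SVP to M06-2X/6-311+G(d,p)//B3LYP-D3(BJ)/def2-SVP lowers the barrier, counted from the reactant at its lowest located minimum, by 2.3 kcal/mol. On the second line, in electronic energy in the gas phase, the change from B3LYP-D3(BJ)/def2-SVP to M06-2X/def2-TZVP//B3LYP-D3(BJ)/def2-SVP moves the barrier, counted from the reactant at its lowest located minimum, by 0.7 kcal/mol, which counts as about the same. On the third, in electronic energy in the gas phase, the change from B3LYP-D3(BJ)/def2-SVP to PBE0-D3(BJ)/def2-SVP//B3LYP-D3(BJ)/def2-SVP raises the barrier, counted from the reactant at its lowest located minimum, by 7.1 kcal/mol. And on the last line, in electronic energy in the gas phase, the change from B3LYP-D3(BJ)/def2-SVP to ωB97X-D/def2-SVP//B3LYP-D3(BJ)/def2-SVP raises the barrier, counted from the reactant at its lowest located minimum, by 3.7 kcal/mol.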